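Take `C[C:4]#[C:9]C.Br[B:3](Br)[Br:2]>>C/[C:4](=[C:9](\C)[Br:2])[B:3](Br)Br`: which bonds have to change here, and how high is the barrier of this step? The bonds to make are C4-B3 and C9-Br2, and the bond to break is B3-Br2. The step drawn here, read from left to right, is a haloboration of an alkyne, boron and the halogen adding to one side over four centres. Look at the two molecules in turn. The alkyne is a chain of four carbons: C4 and C9 are joined by the triple bond, and each of them carries one methyl group. Its partner is boron tribromide, with B3 at the centre bearing three bromine atoms, one of which is Br2. Both molecules are neutral as drawn, with no formal charge on any atom. C4-C9 drops to a double bond. In the product, C4 bears a methyl group and the dibromoboryl group, and C9 bears a methyl group and Br2. Both barriers count from the separated molecules, at B3LYP-D3(BJ)/def2-SVP, with geometries and harmonic frequencies of that level, as ideal gases at 298.15 K and 1 atm each; in this class two molecules meet at the saddle point. The Gibbs free energy of activation is the electronic barrier plus the changes in zero-point energy and thermal enthalpy, plus the entropy term, which is minus the temperature times the change in entropy. In electronic energy the barrier is 3.5 kcal/mol, in free energy 16.7 kcal/mol: this step's correction comes to +13.2 kcal/mol. Two molecules become one unit at the saddle point, so free motion turns into vibration: the entropy term alone comes to +12.9 kcal/mol. Counted over 59 of the class's steps, the correction has a median of +12.3 kcal/mol; the middle four fifths reach from +10.4 kcal/mol to +13.9 kcal/mol; the step told here lies inside that range. With only the electronic barrier of a further step in hand: add 12.3 kcal/mol, keep 1.9 kcal/mol as margin; at least four of five counted steps lay inside. Tried on this step: 3.5 kcal/mol and 12.3 kcal/mol add up to 15.8 kcal/mol; the calculation gives 16.7 kcal/mol: 0.9 kcal/mol off, inside the margin.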